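`C[CH2:2][CH:7]=O.C[CH:3](N)O`

Look at four bonds, H3-C2, C3-C7, C3-H3 and C2-C7, the ones that have to be made or broken in this reaction: `C[CH2:2][CH:7]=O.C[CH:3](N)O>>C[C:3](N)(O)[CH:7]=O.C[CH3:2]`. In this step a carbon-carbon bond forms, a carbon-hydrogen bond forms, a carbon-carbon bond breaks and a carbon-hydrogen bond breaks; the steps of its class, steps that start from two molecules, taken from a public data set and computed anew, all share this pattern of bonds between the same elements. In the steps of one class the same bonds change and the same ones share an atom; the members have at most 10 non-hydrogen atoms.

What are you looking at on the left? C2 is the methylene carbon of propanal, `C[CH2:2][CH:7]=O`, bearing a methyl group and bonded to C7, the aldehyde carbon, which carries the carbonyl oxygen and one hydrogen. Its partner is `C[CH:3](N)O`, an amino alcohol in which the single carbon C3 bears a methyl group, an amino group, a hydroxyl group and the hydrogen H3.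

What has to change? C2-C7 breaks, and that separates the aldehyde carbon from the ethyl group. C3-H3 breaks, and that takes H3 off C3. C3-C7 forms and H3-C2 forms, and the four changes belong to one step. Which atoms make up the ring at the saddle point? C2, H3, C3 and C7 are the reacting atoms, a ring of four atoms.

And what is new on the right? In `C[C:3](N)(O)[CH:7]=O`, C3 now bears the aldehyde carbon C7 where it bore H3, and C7 is bonded to C3 where it was bonded to C2. In `C[CH3:2]`, which is ethane, C2 now bears the former H3 as its third hydrogen.

B3LYP-D3(BJ)/def2-SVP for energies, geometries and harmonic frequencies alike, ideal gases at 298.15 K and 1 atm each; in this class two molecules meet at the saddle point, and barriers count from the separated molecules. A Gibbs free energy of activation adds to the electronic barrier the changes in zero-point energy, thermal enthalpy and, times minus the temperature, entropy. The electronic barrier of this step, 72.5 kcal/mol, becomes 82.9 kcal/mol in free energy: the correction amounts to +10.4 kcal/mol. The entropy term alone comes to +12.3 kcal/mol: at the saddle point two molecules move as one unit, and free motion has turned into vibration. Four in five of 85 counted steps of the class show a correction from +8.4 kcal/mol to +11.1 kcal/mol, median +9.8 kcal/mol; this step's correction lies inside that range. The rule to carry over: electronic barrier plus 9.8 kcal/mol gives the barrier in free energy, within 1.4 kcal/mol for at least four in five counted steps. This step's own sum, 82.3 kcal/mol, misses the computed 82.9 kcal/mol by 0.6 kcal/mol: inside the margin.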